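`[H]/N=[CH:6]\[O:9][C:2](=O)O`

Which bonds have to be made and broken between C2, H6, C6 and O9 in this reaction: `[H]/N=[CH:6]\[O:9][C:2](=O)O>>O=[CH:2]O.N=[C:6]=[O:9]`? The steps of one class all share one pattern of changing bonds between the same elements; in this step a carbon-hydrogen bond forms, a carbon-hydrogen bond breaks, a carbon-oxygen bond breaks and a carbon-oxygen single bond becomes a double bond; the members are steps that start from one molecule, taken from two public data sets and computed anew. Membership goes by the changing bonds and by which of them share an atom, not by what else the molecule bears; the largest member has 9 non-hydrogen atoms.

What is the reactant? It is a single molecule in which O9 bridges C2 and C6. C6 carries H6 and a double bond to a nitrogen, and that nitrogen bears a hydrogen of its own. C2 carries a carbonyl oxygen and a hydroxyl group, and this end of the molecule is a half ester of carbonic acid.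

Which bonds change around those atoms? C6-H6 breaks and C2-H6 forms, and H6 changes carbon. C2-O9 breaks, and that bond is the one link between the two carbons. C6-O9 rises to a double bond.

What do the reacting atoms form at the saddle point? C2, O9, C6 and H6 form a ring of four atoms there.

What comes out? Two molecules. C2 now bears the former H6 beside its carbonyl oxygen and hydroxyl group, and it is the carbon of formic acid. C6 now bears no hydrogen and stands between two double bonds, to the nitrogen and to O9, and it is the carbon of isocyanic acid.

B3LYP-D3(BJ)/def2-SVP for energies, geometries and harmonic frequencies alike, an ideal gas at 298.15 K and 1 atm; in this class one molecule passes through the saddle point, and barriers count from the minimum at the reactant end of the path. A free energy of activation holds more than the electronic barrier: the changes in zero-point energy and thermal enthalpy, and the entropy change times minus the temperature. The electronic barrier of this step, 77.8 kcal/mol, becomes 73.2 kcal/mol in free energy: the correction amounts to -4.6 kcal/mol. Taken alone the entropy term amounts to -0.1 kcal/mol; with one molecule, translation is kept and rotation nearly so, and what changes is vibration. Among 63 steps of this class the correction runs from -5.7 kcal/mol to -2.8 kcal/mol in four cases of five, with -4.1 kcal/mol as its median; the step told here lies inside that range. On a further step of the class take 4.1 kcal/mol off the electronic barrier and keep a margin of 1.6 kcal/mol: that held in at least four of five counted steps. Applied here the rule yields 73.7 kcal/mol, the calculation 73.2 kcal/mol; that leaves 0.5 kcal/mol, which is inside the margin.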